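Start with the drawing. The same diazo compound, `[N-:3]=[N+:8]=[CH:1]c1ccccc1`, goes into both reactions, and its carbon C1 bears a phenyl ring and one hydrogen. One partner is the alkyne `[CH:7]#[C:9]C(F)F`, with a hydrogen on C7 and a difluoromethyl group on C9. The other is the alkyne `[CH:7]#[C:9]c1ncco1`, again with a hydrogen on C7, but with an oxazol-2-yl ring on C9, joined through the ring carbon that stands between nitrogen and oxygen. With labels, the two reactions are `c1ccc([CH:1]=[N+:8]=[N-:3])cc1.FC(F)[C:9]#[CH:7]>>FC(F)[C:9]1=[CH:7][C@@H:1](c2ccccc2)[N:8]=[N:3]1` and `c1ccc([CH:1]=[N+:8]=[N-:3])cc1.c1coc([C:9]#[CH:7])n1>>c1ccc([C@H:1]2[N:8]=[N:3][C:9](c3ncco3)=[CH:7]2)cc1`. C1-C7 forms and N3-C9 forms, so a ring of five atoms closes. That ring holds a carbon-carbon double bond between C7 and C9 and a nitrogen-nitrogen double bond between N3 and N8. The one thing changed is the group on C9, and C9 is itself an atom that takes on a new bond.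

The forecaster reasoned that the diazo carbon C1 would attack C7 as a nucleophile and that negative charge would build at C9. It thought the barrier should depend on how low the empty orbital of the alkyne would lie and how well the group on C9 could take up that charge. The difluoromethyl group was thought to pull on the alkyne through its bonds alone, with no pi system to spread the charge. The forecaster judged that the oxazol-2-yl ring would be conjugated with the alkyne and would spread the charge into the ring. It concluded that the oxazol-2-yl member would have the lower barrier, and it guessed at the size of the gap.

Unless something else is named, barriers are counted from the separated molecules and given in electronic energy, in the gas phase, at ωB97M-V/def2-TZVP//B3LYP-D3(BJ)/def2-SVP. The blind forecast that the oxazol-2-yl member would have the lower barrier does not hold: the barrier in electronic energy above the separated molecules at ωB97M-V/def2-TZVP//B3LYP-D3(BJ)/def2-SVP in the gas phase for the difluoromethyl member, 12.4 kcal/mol, is lower than that for the oxazol-2-yl member, 13.9 kcal/mol. On the size of the gap, the blind forecast of 2.5 kcal/mol for the gap by which the oxazol-2-yl member would lie below the other, both barriers taken in electronic energy above the separated molecules at ωB97M-V/def2-TZVP//B3LYP-D3(BJ)/def2-SVP in the gas phase, came out 4.0 kcal/mol too large. The barrier in electronic energy above the separated molecules at ωB97M-V/def2-TZVP//B3LYP-D3(BJ)/def2-SVP in the gas phase of the difluoromethyl member lies 1.5 kcal/mol below that of the oxazol-2-yl member.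

What do the two transition states look like? By bond order is meant the Wiberg bond order in the IAO basis, by charge the IAO charge, at B3LYP-D3(BJ)/def2-SVP. The transition state is early in both members. The bond to ask about now is N3-C9, and its carbon C9 is the atom that bears the group. On that carbon, the charge on C9 at the transition state of the oxazol-2-yl member, -0.08 e, is more positive than that at the transition state of the difluoromethyl member, -0.11 e. Elsewhere in the forming ring, the two members are about the same in the mean share of their change in bond order that the two forming bonds have made, the charge on C1, the charge on N3 and the charge on C7, all at the transition state. How evenly do C1-C7 and N3-C9 change? The synchronicity at the transition state of the difluoromethyl member, 0.84, is larger than that at the transition state of the oxazol-2-yl member, 0.74.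

Where does each reaction end? The reaction energy in electronic energy between the separate, relaxed molecules of the two sides at ωB97M-V/def2-TZVP//B3LYP-D3(BJ)/def2-SVP in the gas phase for the oxazol-2-yl member, -55.5 kcal/mol, and that for the difluoromethyl member, -56.4 kcal/mol, are about the same. For one last look at the barriers, the barrier in electronic energy above the separated molecules at B3LYP-D3(BJ)/def2-SVP in the gas phase for the oxazol-2-yl member, 10.8 kcal/mol, is higher than that for the difluoromethyl member, 9.5 kcal/mol.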